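What could the forecaster see, and what stayed hidden from it? It had the drawn reaction, `N#C[C@@H:7]1[C:9](=O)[CH:4]=[C:5]1OC(F)(F)F>>N#C/[CH:7]=[C:5](/OC(F)(F)F)[CH:4]=[C:9]=O`, together with the list of bonds that change and the name of the level and medium. It had no number from the calculation: no energy, no distance, no bond order.

As drawn, from left to right, this step is an electrocyclic ring opening of a cyclobutenone to a vinylketene.

The drawing settles a good deal by itself. The reactant is a four-membered ring. In that ring, C9 carries the carbonyl oxygen, C7 carries the cyano group and a hydrogen, and C5 carries the trifluoromethoxy group. As drawn, C9-C7 breaks, C9-C4 rises to a double bond, C5-C7 rises to a double bond and C4-C5 drops to a single bond. What has to be known beyond the drawing comes down to three things: the height of the climb, the length of C9-C7 at its top, and the place of that top on the path.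

The forecaster reasoned that the barrier would depend on how much of C9-C7 must be lost before the delocalising chain and the forming ketene repay the cost. It reasoned that the cyano group on C7 would ease the cleavage somewhat, and it expected the trifluoromethoxy group on C5 to leave the barrier roughly where a bare ring would have it. The forecaster pictured C9-C7 at the saddle point as stretched but short of broken, and it judged the transition state to be central.

Now for the test of each of these. What follows is enthalpy at ωB97M-V/def2-TZVP on geometries from B3LYP-D3(BJ)/def2-SVP in the gas phase wherever nothing else is named, with each barrier counted from the minimum at the reactant end of the path. What lies between the two ends of the road from ring to chain? The path has a single stage.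

How high is that single climb? The calculation gives a barrier of 19.9 kcal/mol in enthalpy above the minimum at the reactant end of the path at ωB97M-V/def2-TZVP//B3LYP-D3(BJ)/def2-SVP in the gas phase. The blind forecast of 27.0 kcal/mol for the barrier in enthalpy above the minimum at the reactant end of the path at ωB97M-V/def2-TZVP//B3LYP-D3(BJ)/def2-SVP in the gas phase was 7.1 kcal/mol too high. And where does the road come out? Between the ring and the open chain lies a reaction energy of -4.8 kcal/mol in enthalpy between the minima at the two ends of the path at ωB97M-V/def2-TZVP//B3LYP-D3(BJ)/def2-SVP in the gas phase.

How stretched is the breaking bond at the top? The optimised structures show C9-C7 measuring 1.61 Å at the reactant end of the path and C9-C7 measuring 2.16 Å at the transition state. The forecast of 2.12 Å for C9-C7 was 0.04 Å too short, which counts as a hit.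

A distance alone leaves open what has happened to the electrons, so a scale for them is needed. The charges are IAO charges and the bond orders are of Wiberg's kind, in the IAO basis, at B3LYP-D3(BJ)/def2-SVP. At one end of the breaking bond the calculation places 0.39 e on C9 at the reactant end of the path and 0.45 e on C9 at the transition state. The other end holds -0.21 e on C7 at the reactant end of the path and -0.31 e on C7 at the transition state.

How far has each bond come at the top of the climb? The saddle point has C9-C7 with a bond order of 0.37. The other three bonds that change show C9-C4 with a bond order of 1.28, C5-C7 with a bond order of 1.18 and C4-C5 with a bond order of 1.43. Measured against both ends of the path, C9-C7 has made 60% of its change in bond order. The blind forecast that the transition state would be central holds: the saddle point is central.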